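Read off the drawing first. `[CH:3]#[N+:4][CH2-:5]` is a chain of three heavy atoms: C3 carries one hydrogen and a triple bond to N4, N4 has the formal plus charge, and C5 is a methylene end with the formal minus charge. `CC(=O)N(C)[CH:9]=[CH2:7]` has its double bond between C9 and C7. C9 carries one hydrogen and the nitrogen of the acetamide group, and that nitrogen also bears a methyl group. C7 carries two hydrogens and nothing else. So one end of the alkene is substituted and the other is bare, and the two ends of the chain differ as well: C3 is a carbon with one hydrogen, C5 a carbon with two.

There are two ways of joining these ends. Path 2 is `[CH:3]#[N+:4][CH2-:5].CC(=O)N(C)[CH:9]=[CH2:7]>>CC(=O)N(C)[C@@H:9]1[CH:3]=[N:4][CH2:5][CH2:7]1`, where C3-C9 forms and C5-C7 forms, giving `CC(=O)N(C)[C@@H]1C=NCC1`. Path 1 is `[CH:3]#[N+:4][CH2-:5].CC(=O)N(C)[CH:9]=[CH2:7]>>CC(=O)N(C)[C@@H:9]1[CH2:5][N:4]=[CH:3][CH2:7]1`, where C3-C7 forms and C5-C9 forms, giving `CC(=O)N(C)[C@H:9]1[CH2:7][CH:3]=[N:4][CH2:5]1`. Each product is a five-membered ring with one nitrogen in it. In the path 2 product, the carbon bearing the acetamide group is bonded to the ring carbon of the double bond to nitrogen. In the path 1 product, that same carbon is bonded to the ring methylene that came from C5.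

The forecaster reasoned that the alkene's occupied orbital and the dipole's empty orbital would control the reaction. The forecaster thought that the amide nitrogen on C9 would push electron density into the double bond and make C7 the nucleophilic end. It reasoned that the empty orbital of this nitrile ylide would be dominated by C5. The forecaster argued that the best overlap would pair C5 with C7, the connectivity of path 2. It judged that joining C5 to the substituted C9 would add a further penalty. The forecaster expected that path 2 would have the lower barrier. It also guessed a size for the gap.

The level is ωB97M-V/def2-TZVP//B3LYP-D3(BJ)/def2-SVP in the gas phase, the energies are given in electronic energy and a barrier is counted from the separated molecules, unless something else is named. On the two barriers, the blind forecast that path 2 would have the lower barrier holds: the barrier in electronic energy above the separated molecules at ωB97M-V/def2-TZVP//B3LYP-D3(BJ)/def2-SVP in the gas phase on path 1, 10.9 kcal/mol, is higher than that on path 2, 9.3 kcal/mol. The blind forecast of 4.0 kcal/mol for the gap by which path 2 would lie below the other, both barriers taken in electronic energy above the separated molecules at ωB97M-V/def2-TZVP//B3LYP-D3(BJ)/def2-SVP in the gas phase, came out 2.4 kcal/mol too large.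

Now follow each path to its saddle point. By bond order is meant the Wiberg bond order in the IAO basis, by charge the IAO charge, at B3LYP-D3(BJ)/def2-SVP. On path 2 the new bonds stand like this: C3-C9 has made 24% of its change in bond order at the transition state of path 2, and C5-C7 has made 32% of its change in bond order. Path 1 has its own pair: C3-C7 has made 30% of its change in bond order at the transition state of path 1, and C5-C9 has made 26% of its change in bond order. At the transition state of path 1, C3-C7 and C5-C9 are about equally far along. The transition state is early in both paths.

Set side by side, the barrier in electronic energy above the separated molecules at ωB97M-V/def2-TZVP//B3LYP-D3(BJ)/def2-SVP in the gas phase of path 2 lies 1.6 kcal/mol below that of path 1. Path 2 is favoured over path 1, of the paths computed. For the geometry method itself, the barrier in electronic energy above the separated molecules at B3LYP-D3(BJ)/def2-SVP in the gas phase on path 1, 7.7 kcal/mol, is higher than that on path 2, 6.3 kcal/mol. For the two products, the reaction energy in electronic energy between the separate, relaxed molecules of the two sides at ωB97M-V/def2-TZVP//B3LYP-D3(BJ)/def2-SVP in the gas phase on path 1, -71.5 kcal/mol, and that on path 2, -71.0 kcal/mol, are about the same.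

What sets the two transition states apart? Start with the charges on the ends of the chain. The charge on C3 at the transition state of path 1, -0.09 e, is more positive than that at the transition state of path 2, -0.17 e. The charge on C5 at the transition state of path 1, -0.26 e, is more negative than that at the transition state of path 2, -0.19 e. Does the charge on C5 at the transition state go along with the barrier here? In this pair the lower barrier in electronic energy above the separated molecules at ωB97M-V/def2-TZVP//B3LYP-D3(BJ)/def2-SVP in the gas phase goes with the less negative charge on C5 at the transition state.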